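Notes to self: one diazo compound against its near twin, same alkyne. The ethyl member as drawn: `CC[CH:2]=[N+:9]=[N-:5].O=[N+]([O-])c1cccc(C[C:7]#[CH:4])c1>>CC[C@H:2]1[N:9]=[N:5][CH:4]=[C:7]1Cc1cccc([N+](=O)[O-])c1`. On the diazo side, C2 carries the ethyl group and one hydrogen, with N9 and then N5 beyond it. On the alkyne side, C7 is the internal carbon and carries the nitrobenzyl arm through a methylene, and C4 is the terminal carbon with its hydrogen. Two bonds form, C2-C7 and N5-C4, closing a five-membered ring of C2, N9, N5, C4 and C7, and C2-N9 drops to a single bond while C4-C7 drops from a triple to a double bond. The methyl member swaps only the diazo partner: `C[CH:2]=[N+:9]=[N-:5]` for `CC[CH:2]=[N+:9]=[N-:5]`. The alkyne stays `C#CCc1cccc([N+](=O)[O-])c1`. The one change sits directly on C2, an atom that gains a bond.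

From the structures one would expect two small effects at C2. The forecaster reasoned that ethyl would be a marginally stronger donor than methyl. It argued that the extra methylene would also get in the way of the forming C2-C7 bond. The forecaster judged that these two effects would largely cancel. The forecaster concluded that the two barriers would lie essentially together, with ethyl very slightly below methyl.

Unless the sentence names something else, read every energy as electronic energy at ωB97M-V/def2-TZVP on geometries from B3LYP-D3(BJ)/def2-SVP in the gas phase and every barrier as measured from the separated molecules. The blind forecast that the two barriers would come out about the same does not hold: the barrier in electronic energy above the separated molecules at ωB97M-V/def2-TZVP//B3LYP-D3(BJ)/def2-SVP in the gas phase for the methyl member, 13.9 kcal/mol, is higher than that for the ethyl member, 12.6 kcal/mol. As for the size of the gap, the blind forecast of 0.4 kcal/mol for the gap between the two barriers in electronic energy above the separated molecules at ωB97M-V/def2-TZVP//B3LYP-D3(BJ)/def2-SVP in the gas phase came out 0.9 kcal/mol too small. Number to remember for this pair: the barrier in electronic energy above the separated molecules at ωB97M-V/def2-TZVP//B3LYP-D3(BJ)/def2-SVP in the gas phase of the ethyl member lies 1.3 kcal/mol below that of the methyl member.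

Now the two transition states, each with the reacting atoms in a ring of five atoms. The varied group stands on C2. The bond to ask about is C2-C7, and then N5-C4. By bond order is meant the Wiberg bond order in the IAO basis, at B3LYP-D3(BJ)/def2-SVP. How far along is each member at its saddle point? The transition state is early in both members. Bond by bond, the two members are about the same in the mean share of their change in bond order that the two forming bonds have made, the share of its change in bond order that C2-C7 has made, the share of its change in bond order that N5-C4 has made and the synchronicity, all at the transition state.

Where does the step end? The ethyl member comes to a reaction energy for the ethyl member of -60.0 kcal/mol in electronic energy between the separate, relaxed molecules of the two sides at ωB97M-V/def2-TZVP//B3LYP-D3(BJ)/def2-SVP in the gas phase. The methyl member shows a reaction energy for the methyl member of -59.0 kcal/mol in electronic energy between the separate, relaxed molecules of the two sides at ωB97M-V/def2-TZVP//B3LYP-D3(BJ)/def2-SVP in the gas phase.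

Final entry for these notes, the pair once more: the barrier in electronic energy above the separated molecules at B3LYP-D3(BJ)/def2-SVP in the gas phase for the ethyl member, 9.0 kcal/mol, is lower than that for the methyl member, 10.5 kcal/mol.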